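The step is drawn as `Sc1nn[c:7]([CH2:9]Cc2ccc(O)cc2)n1-c1ccc(Cl)cc1.[O:3][N:4]1C(=O)c2c(C1=O)cccc2>>c1c(C[CH:9][c:7]2n(c(S)nn2)-c2ccc(cc2)Cl)ccc(c1)O.c1cc2c(C([N:4]([OH:3])C2=O)=O)cc1`. The reaction is a hydrogen atom transfer to the phthalimide N-oxyl radical. On the left stands the substrate, a phenol ring joined through two methylene carbons to C7 of a five-membered triazole ring. That ring also bears a sulfur atom and, on nitrogen, a chlorophenyl group. C9 is the methylene carbon bonded to C7, and it bears H9. The phthalimide oxyl carries O3 on N4, the ring nitrogen between the two carbonyl groups. As drawn, C9-H9 breaks and H9-O3 forms. In the products the former H9 is bonded to O3, and C9 is a carbon radical next to C7.

The forecaster had the structures, the bonds that change, the method and the questions, but no number. The forecaster reasoned that the new radical at C9 should be stabilised by delocalisation into the triazole ring through C7, much as in a benzylic radical. The forecaster expected this stabilisation to be somewhat less effective because it judged the heteroaromatic ring electron-poor. The two carbonyl groups should make the oxyl electrophilic and reactive, and the oxygen-hydrogen bond formed should be moderately strong. The forecaster concluded that the bond broken and the bond formed should be similar in strength. An electrophilic oxyl should prefer hydridic hydrogens. The forecaster argued that the triazole with its chlorophenyl group should make H9 less hydridic. That should raise the barrier slightly above that of an ordinary benzylic position. Loss of zero-point energy in the stretching mode should bring the free energy barrier below the electronic one, and the tightening of soft modes should add part of that back. A step near thermoneutral should have a nearly central transition state. The forecaster reasoned that oxygen-hydrogen bonds are intrinsically shorter. The H9-O3 distance was therefore expected to be the shorter of the two, in an essentially symmetric geometry.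

Turning to the calculation, numbers mean gas-phase free energy (298 K, 1 atm, low modes after Grimme), measured from the complex of both partners. Both geometries and energies rest on a neural network potential, OrbMol v2. The potential approximates ωB97M-V/def2-TZVPD. A small network taught on like steps at the potential's target DFT level corrected the electronic energies. For the balance of the step, the computation yields an energy change of 6.0 kcal/mol from start to end of the path, the products staying together as one complex. At this level, and from complex to complex, the step lies uphill of the near-thermoneutral balance that the forecaster expected. The transition state carries a barrier that comes to 20.0 kcal/mol. The blind forecast of 15.0 kcal/mol for the barrier ended up 5.0 kcal/mol too low. Just one starting conformer and arrangement of the partners was followed.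

Around the radical carbon, the geometries show C9-C7 of length 1.49 Å at the start of the path, a C9-C7 distance of 1.45 Å at the saddle point and a C9-C7 distance of 1.39 Å at the path's end. On the oxyl side, the same three structures show an N4-O3 separation of 1.25 Å at the path's reactant end, an N4-O3 distance of 1.33 Å in the transition state and an N4-O3 distance of 1.36 Å at the end of the path. The breaking bond pairs a C9-H9 distance of 1.09 Å at the start of the path with C9-H9 at 1.32 Å in the transition structure. The guess of 1.32 Å for C9-H9 turned out right to the printed digit. The forming bond pairs an H9-O3 distance of 0.98 Å at the end of the path with H9-O3 of length 1.23 Å in the transition state. The guess of 1.21 Å for H9-O3 ended up 0.02 Å too short. Thermal terms come from the uncorrected potential.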